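`CC[C:8](=[O:4])[C@:3]([O-:7])([OH:6])[CH:9]1CCC1`

Two carbons stand at the centre of this drawing. C8 is a ketone carbon: it carries an ethyl group and a double bond to O4, and it is joined to C3. C3 bears four groups: the negatively charged oxygen O7, the hydroxyl oxygen O6, the ketone carbon C8 and the ring carbon C9. C9 carries one hydrogen. The ring in the drawing is a cyclobutyl group of four carbons. As drawn, the reaction is `CC[C:8](=[O:4])[C@:3]([O-:7])([OH:6])[CH:9]1CCC1>>CC[C@:8]([O-:4])([C:3](=[O:7])[OH:6])[CH:9]1CCC1`. The step drawn here, read from left to right, is a 1,2-shift of a carbon group in the hydroxide adduct of an aliphatic 1,2-diketone, the migration step of the benzilic acid rearrangement.

Compare the two sides. On the left C9 is bonded to C3; on the right it is bonded to C8. So the bond C3-C9 breaks and the bond C9-C8 forms, and the ethyl group stays on C8 throughout. The carbon-oxygen bond C8-O4 drops to a single bond. C3-O7 rises to a double bond, and C3 with O7 and O6 is a carboxylic acid group on the right. The formal negative charge stands on O7 on the left and on O4 on the right.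

What is open is how the path runs between these two drawings, and how high it climbs. Unless something else is named, an energy here is an electronic energy at B3LYP-D3(BJ)/ma-def2-SVP (with p functions on hydrogen) in a conductor-like polarizable continuum model of water, and a barrier is counted from the minimum at the reactant end of the path; the geometries were optimised in that medium too. By bond order is meant the Wiberg bond order in the IAO basis. The atom to look at is C9, held between C3 and C8. At 25% of the stretch of the path in which the bonds change the electronic energy at B3LYP-D3(BJ)/ma-def2-SVP (with p functions on hydrogen) in a conductor-like polarizable continuum model of water is 15.2 kcal/mol above the minimum at the reactant end of the path, with C9-C8 at 2.29 Å (bond order 0.12), C3-C9 at 1.84 Å (0.65).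

Where does the transition state lie? The transition state comes at 44% of the stretch of the path in which the bonds change. Judged by how far the bond changes have come at the transition state, 47% on average (under 40% early, over 60% late), the transition state is central; the per cent of the stretch says where it lies on the way, which is another measure.

Which of the two bonds at C9 has come further there? At the transition state, C3-C9 is further along than C9-C8.

How high is the transition state? The calculation gives a 19.6 kcal/mol barrier in electronic energy above the minimum at the reactant end of the path at B3LYP-D3(BJ)/ma-def2-SVP (with p functions on hydrogen) in a conductor-like polarizable continuum model of water, and a 22.5 kcal/mol barrier in electronic energy above the minimum at the reactant end of the path at ωB97M-V/def2-TZVP//B3LYP-D3(BJ)/ma-def2-SVP (with p functions on hydrogen) in a conductor-like polarizable continuum model of water stands beside it.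

The two bonds to look at next are C3-C9 and C9-C8. At 73% of the stretch of the path in which the bonds change the electronic energy at B3LYP-D3(BJ)/ma-def2-SVP (with p functions on hydrogen) in a conductor-like polarizable continuum model of water is 13.0 kcal/mol above the minimum at the reactant end of the path, with C9-C8 at 1.91 Å (bond order 0.63), C3-C9 at 2.32 Å (0.11). The point at 73% of that stretch is not the path's end: its energy stands 18.4 kcal/mol above the minimum at the product end of the path. The step has a reaction energy of -5.4 kcal/mol in electronic energy between the minima at the two ends of the path at B3LYP-D3(BJ)/ma-def2-SVP (with p functions on hydrogen) in a conductor-like polarizable continuum model of water.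

Do C3-C9 and C9-C8 change together or one after the other? Along the path C3-C9 changes before C9-C8. The path has a single stage. C3-C9 reaches half of its change at 35% of the stretch of the path in which the bonds change, and C9-C8 reaches half of its change at 59% of that stretch.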